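The diene `CCS/[CH:3]=[CH:8]/[CH:2]=[CH2:9]` carries an ethylsulfanyl group, attached through sulfur, on its terminal carbon C3; its other terminal carbon, C9, is a methylene end with no substituent. The heterodienophile `C[N:1]=[O:5]` has a methyl group on N1, and O5 carries no substituent, its only neighbour being N1. The step as drawn is `CCS/[CH:3]=[CH:8]/[CH:2]=[CH2:9].C[N:1]=[O:5]>>CCS[C@H:3]1[CH:8]=[CH:2][CH2:9][O:5][N:1]1C`. The step drawn here, read from left to right, is a hetero-Diels-Alder reaction of a diene with a heterodienophile. The product `CCS[C@H:3]1[CH:8]=[CH:2][CH2:9][O:5][N:1]1C` is a single molecule, a six-membered ring with one oxygen and one nitrogen adjacent to each other, built from the four diene carbons and both atoms of the nitrogen-oxygen double bond. Two new bonds appear on the product side: C3-N1 closes between the sulfur-bearing carbon and the nitrogen, and C9-O5 forms between the methylene end and the oxygen. No link between two atoms is gone from the drawing. Within the ring, C3-C8 drops to a single bond, C2-C9 drops to a single bond, C8-C2 rises to a double bond, and N1-O5 drops to a single bond. C3 now bears sulfur, nitrogen, C8 and one hydrogen, and is drawn as a stereocentre with one configuration. C9 is now a ring methylene bonded to oxygen. Reaction energies are differences between the separate, relaxed molecules of the two sides; the comparison is of electronic energies in the gas phase; only the level of the energy changes: the geometries are those of B3LYP-D3(BJ)/def2-SVP. This step's reaction energy is -28.7 kcal/mol at B3LYP/def2-SVP and -37.1 kcal/mol at B3LYP-D3(BJ)/def2-SVP: a shift of -8.4 kcal/mol. In this class, with 648 steps counted, the same change of level shifts the reaction energy by -6.7 kcal/mol in the median, by -8.3 kcal/mol to -5.1 kcal/mol in eight of ten; this step, one of those counted, lies under that span. With a further step of this class in hand, the estimate of the reaction energy at B3LYP-D3(BJ)/def2-SVP is the value at B3LYP/def2-SVP less 6.7 kcal/mol, usually to within 1.6 kcal/mol, as far as that span reaches from the median; such a margin covers the move from one level to the other and says nothing of the error left at the second. Applied to this step, the rule turns -28.7 kcal/mol into -35.4 kcal/mol (less 6.7 kcal/mol); the value computed at B3LYP-D3(BJ)/def2-SVP is -37.1 kcal/mol, 1.7 kcal/mol away, outside the margin.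

How often such an estimate holds was counted on some computed cases of the class; for further cases it may hold less often.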